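I start with what is drawn in `CNC(=O)[C@@H:8]([O:9][CH:1]=[CH2:3])[CH:5]=[CH2:6]`. C8 carries three things: the methylamide carbonyl, the ether oxygen O9 and the vinyl group that begins at C5. O9 in turn carries its own vinyl group, made of C1 and C3. So the chain C3, C1, O9, C8, C5, C6 runs unbroken, with a terminal methylene at each end.

What must happen to reach `CNC(=O)/[CH:8]=[CH:5]\[CH2:6][CH2:3][CH:1]=[O:9]`? The two methylene ends join: C3-C6 forms. The ether link to the stereocentre goes: O9-C8 breaks. C1-O9 rises to a double bond, and that gives the aldehyde. C8-C5 rises to a double bond next to the amide carbonyl. C3-C1 drops to a single bond. C5-C6 drops to a single bond. At the transition state the reacting atoms form a ring of six, a chair.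

How high should the climb be? The forecaster reasoned that the breaking of the ether bond would run somewhat ahead of the carbon-carbon closure and would put positive character on the allyl part. It thought that the amide on C8 would work against such character, so the barrier should sit slightly above that of the unsubstituted parent. The forecaster assumed that some conjugation of the amide with the developing double bond would partly compensate.

And the energy of the whole step? The forecaster expected a strongly exothermic exchange of bonds when the carbonyl group appears. It reasoned that conjugation of the new alkene with the amide would add to this, and that the cis arrangement would cost something back.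

Now I need a convention: energies are given in electronic energy at ωB97M-V/def2-TZVP//B3LYP-D3(BJ)/def2-SVP in the gas phase, unless something else is named, and a barrier is counted from the reactant at its lowest located minimum.

For this chair saddle point I commit to a barrier in electronic energy above the reactant at its lowest located minimum at ωB97M-V/def2-TZVP//B3LYP-D3(BJ)/def2-SVP in the gas phase that comes to 33.3 kcal/mol. On the height of the climb, the blind forecast of 27.0 kcal/mol for the barrier in electronic energy above the reactant at its lowest located minimum at ωB97M-V/def2-TZVP//B3LYP-D3(BJ)/def2-SVP in the gas phase was 6.3 kcal/mol too low. The whole step comes with a reaction energy of -18.2 kcal/mol in electronic energy between the separate, relaxed molecules of the two sides at ωB97M-V/def2-TZVP//B3LYP-D3(BJ)/def2-SVP in the gas phase. The blind forecast of -19.0 kcal/mol for the reaction energy in electronic energy between the separate, relaxed molecules of the two sides at ωB97M-V/def2-TZVP//B3LYP-D3(BJ)/def2-SVP in the gas phase was 0.8 kcal/mol too low, which counts as a hit.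

Next question: from where do I count? The path itself ends in a minimum of its own, and from there I find a barrier in electronic energy above the minimum at the reactant end of the path at ωB97M-V/def2-TZVP//B3LYP-D3(BJ)/def2-SVP in the gas phase that comes to 26.6 kcal/mol.

Then the level of theory, on the same geometries: the barrier in electronic energy above the reactant at its lowest located minimum in the gas phase, always with the saddle point and the minima on both sides as optimised at B3LYP-D3(BJ)/def2-SVP, comes to 26.9 kcal/mol at B3LYP-D3(BJ)/def2-SVP, 26.0 kcal/mol at B3LYP-D3(BJ)/def2-TZVP, 34.3 kcal/mol at M06-2X/def2-TZVP, 29.0 kcal/mol at PBE0-D3(BJ)/def2-TZVP and 33.3 kcal/mol at ωB97M-V/def2-TZVP. Against the geometry's own level I go one by one. In electronic energy in the gas phase, the change from B3LYP-D3(BJ)/def2-SVP to B3LYP-D3(BJ)/def2-TZVP//B3LYP-D3(BJ)/def2-SVP moves the barrier, counted from the reactant at its lowest located minimum, by 0.9 kcal/mol, which counts as about the same. In electronic energy in the gas phase, the change from B3LYP-D3(BJ)/def2-SVP to PBE0-D3(BJ)/def2-TZVP//B3LYP-D3(BJ)/def2-SVP raises the barrier, counted from the reactant at its lowest located minimum, by 2.2 kcal/mol. In electronic energy in the gas phase, the change from B3LYP-D3(BJ)/def2-SVP to M06-2X/def2-TZVP//B3LYP-D3(BJ)/def2-SVP raises the barrier, counted from the reactant at its lowest located minimum, by 7.5 kcal/mol.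

The medium comes at the end. For toluene, going from the gas phase to the SMD (solvation model based on density) continuum model of toluene at B3LYP-D3(BJ)/def2-SVP, in electronic energy, lowers the barrier, counted from the reactant at its lowest located minimum, by 1.1 kcal/mol. For acetonitrile, going from the gas phase to the SMD (solvation model based on density) continuum model of acetonitrile at B3LYP-D3(BJ)/def2-SVP, in electronic energy, lowers the barrier, counted from the reactant at its lowest located minimum, by 1.9 kcal/mol.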